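In the step as drawn, `c1c(N(C[CH:2]=[CH2:5])C(=O)c2ccc(N3CCN(C(OC(C)(C)C)=O)CC3)cc2)[c:9]c[n+](c1)[O-]>>[C@H:2]1(CN(c2cc[n+]([O-])c[c:9]12)C(c1ccc(cc1)N1CCN(C(=O)OC(C)(C)C)CC1)=O)[CH2:5]`, C9 is a ring carbon of a pyridine oxide and carries the open valence, and its neighbour in the ring bears the amide nitrogen. That nitrogen also bears the allyl group, in which a methylene links it to C2, and C2 is double-bonded to the terminal carbon C5. The third substituent on the nitrogen is a benzoyl group with a para piperazine ring, capped by a tert-butyl carbamate. The change drawn is an attack of an aryl radical on an allyl group that closes a five-membered ring. C2-C9 forms, and C5-C2 becomes single. The product has a five-membered ring fused to the pyridine oxide, with the amide nitrogen in that ring, and the open valence lies on a terminal methylene. The drawing leaves two questions of geometry open. How long is the forming bond at the transition state, and how far does C5-C2 differ there from its length in the reactant? The optimised transition state has a C2-C9 distance of 2.33 Å in the transition structure, set against a C2-C9 distance of 1.51 Å at the product end of the path. Across the three structures the computation finds a C5-C2 distance of 1.33 Å at the start of the path, a C5-C2 distance of 1.34 Å at the saddle point and a C5-C2 distance of 1.48 Å in the path's last minimum. What, then, does this closure cost, and where does it finish in energy? Behind geometries and energies stands OrbMol v2, a neural network potential. For what comes next, values are gas-phase electronic energy, counted from the path's first minimum. The closure faces a barrier that comes to 1.1 kcal/mol. The product side comes with a -36.5 kcal/mol reaction energy between the path's two minima. The barrier comes from one initial conformer. The potential approximates ωB97M-V in def2-TZVPD.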